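`C[SiH:4](C)[C@H:9]1[CH:2]=[CH:8][CH:1]=[C:7]1c1ccccc1F`

Si4-C2 is the bond that forms here. Si4-C9 is the bond that breaks. You can find both atoms pairs in this reaction: `C[SiH:4](C)[C@H:9]1[CH:2]=[CH:8][CH:1]=[C:7]1c1ccccc1F>>C[SiH:4](C)[C@@H:2]1[CH:9]=[C:7](c2ccccc2F)[CH:1]=[CH:8]1`. As drawn, from left to right, this step is a [1,5]-sigmatropic shift of a silyl group around a cyclopentadiene ring.

Start with the left-hand molecule. What do you have? A five-membered carbon ring, made of C9, C2, C8, C1 and C7. C9 is the one saturated atom of that ring, and it carries a hydrogen and the silyl group. The two double bonds of the ring are C2-C8 and C1-C7. What sits on silicon? Si4 carries two methyl groups and one hydrogen. And what sits on the ring? C7 carries a phenyl ring with a fluorine on the carbon next to its point of attachment; call it the fluorophenyl group. C7 is a ring neighbour of C9, so the carbon with the fluorophenyl group stands right beside the carbon that holds silicon. The other ring neighbour of C9 is C2, which carries one hydrogen, and C8 and C1 each carry one hydrogen too.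

Now, what happens? Si4-C9 breaks and Si4-C2 forms. Silicon passes from C9 to C2, the ring neighbour without the fluorophenyl group. No carbon-carbon bond of the ring breaks, but you do have to redraw its double bonds. C9-C7 rises to a double bond, and C8-C1 rises to a double bond. C2-C8 drops to a single bond, and C1-C7 drops to a single bond. You can count it up: one bond forms, one breaks, and four ring bonds change order in the same step.

What do you read on the right-hand side? C2 is now the saturated ring atom, with a hydrogen and the silyl group. C9 keeps its hydrogen and has a double bond to C7. C7 keeps the fluorophenyl group, and both of its ring bonds have changed order. C9 now stands between C2 and C7, so the two substituted ring carbons are no longer neighbours. The silyl group itself comes through with its two methyl groups and its hydrogen, and the two molecules are isomers.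

Energies are electronic, at B3LYP-D3(BJ)/def2-SVP in the gas phase, counted from the minimum at the reactant end of the path; how far a bond has come means the share made of its change in Wiberg bond order between the path's two ends. 14.9 kcal/mol is the barrier, +2.8 kcal/mol the reaction energy. The saddle point in numbers: Si4-C2 2.19 Å (bond order 0.38) and Si4-C9 2.18 Å (bond order 0.40). The 152 steps of its class, computed alike, have a median of 51% for how far the two forming and breaking bonds have come at the saddle point, and eight of ten lie between 49% and 54%; here it is 49% on the mean: this step lies at the lower edge of that span, within a point of its end. These steps split at their median reaction energy, +1.4 kcal/mol: the half with the lower reaction energies has its saddle points at a median of 50%, the other half at 52%: in this class the bonds have come less far at the saddle points of the steps with the lower reaction energies; this step is of the half with the higher reaction energies. Three classes computed alike, in the order of their median reaction energies, each with that median and with the median of how far the bonds have come at its saddle points: a 1,3-dipolar cycloaddition of a nitrile sulfide to an alkyne, 205 steps: -75.4 kcal/mol, 18%; a 1,3-dipolar cycloaddition of a diazo compound to an alkene, 657 steps: -23.3 kcal/mol, 34%; this step's class, 152 steps: +1.4 kcal/mol, 51%. A next step of this step's class has 3 points to allow for around the class's median: eight of ten or more of its steps keep within that; less far the lower that next step's reaction energy. At the more reliable ωB97M-V/def2-TZVP the median reaction energy for the 1,3-dipolar cycloaddition of a nitrile sulfide to an alkyne would be about -83 kcal/mol in place of -75.4 kcal/mol. At ωB97M-V/def2-TZVP the median reaction energy for the 1,3-dipolar cycloaddition of a diazo compound to an alkene would be about -31 kcal/mol in place of -23.3 kcal/mol.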